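Notes to self on this allyl ether rearrangement, starting from the drawing of `c1coc([C:9]([O:1][CH2:5][CH:3]=[CH2:6])=[CH2:2])c1`. C9 is the centre to look at: it carries the furan ring, through the ring carbon next to the furan oxygen, and it also holds O1 and a double bond to the terminal methylene C2. O1 links C9 to C5, the methylene end of the allyl group. C5 is joined to C3, and C3 has a double bond to the terminal methylene C6. Reading along the chain gives C2, C9, O1, C5, C3, C6: six atoms with a double bond at each end. The two terminal carbons of that chain are C2 and C6, and this is a Claisen rearrangement.

The whole change is `c1coc([C:9]([O:1][CH2:5][CH:3]=[CH2:6])=[CH2:2])c1>>c1coc([C:9](=[O:1])[CH2:2][CH2:6][CH:3]=[CH2:5])c1`. C2-C6 forms and O1-C5 breaks. C9-O1 rises to a double bond, C5-C3 rises to a double bond, C2-C9 drops to a single bond and C3-C6 drops to a single bond. On the product side, C9 is a ketone carbon still carrying the furan ring. From C9 the chain runs through C2 and C6 to C3, and C3 has a double bond to C5, now the terminal carbon of an alkene.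

The fork: both paths share this start, this end and this list of bonds. They go by different names. At the transition state the reacting atoms form a ring of six atoms, a chair on one path and a boat on the other. Three things are open. What lengths do C2-C6 and O1-C5 have at each transition state? How high is each barrier? What goes with the gap between the barriers?

Take the chair path. The optimised structure has lengths of 2.30 Å for C2-C6 and 1.86 Å for O1-C5 at the chair transition state. The boat path comes next, with lengths of 2.40 Å for C2-C6 and 1.94 Å for O1-C5 at the boat transition state.

Now the energies: the level is ωB97M-V/def2-TZVP//B3LYP-D3(BJ)/def2-SVP in the gas phase and the energies are given in electronic energy, unless something else is named; a barrier is counted from the reactant at its lowest located minimum. Both paths end in `C=CCCC(=O)c1ccco1`, and for the overall step, the reaction energy in electronic energy between the separate, relaxed molecules of the two sides at ωB97M-V/def2-TZVP//B3LYP-D3(BJ)/def2-SVP in the gas phase on the chair path, -20.8 kcal/mol, and that on the boat path, -20.8 kcal/mol, are about the same. For the barriers themselves, going from the chair path to the boat path raises the barrier in electronic energy above the reactant at its lowest located minimum at ωB97M-V/def2-TZVP//B3LYP-D3(BJ)/def2-SVP in the gas phase by 4.9 kcal/mol, from 28.7 kcal/mol to 33.6 kcal/mol. The verdict on the pair: the chair path is favoured over the boat path, of the paths computed.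

Next, what tells the two transition states apart, one question at a time. A definition for this part: by bond order is meant the Wiberg bond order in the IAO basis, by charge the IAO charge, at B3LYP-D3(BJ)/def2-SVP. Where do the saddle points sit along their paths? In the calculation, the transition state is central in both paths. What about the new carbon-carbon bond across the pair? C2-C6 at the boat transition state, 2.40 Å, is longer than that bond at the chair transition state, 2.30 Å. Within the boat, how do the two bonds stand to each other? At the boat transition state, C2-C6 is less advanced than O1-C5. And the carbon-oxygen bond on its way out, across the pair? O1-C5 at the chair transition state, 1.86 Å, is shorter than that bond at the boat transition state, 1.94 Å. Turning to the atoms at the ends of these two bonds, the two paths are about the same in the charge on C2, the charge on O1, the charge on C5 and the charge on C6, all at the transition state.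

One more pair of barriers belongs in these notes: the barrier in electronic energy above the reactant at its lowest located minimum at B3LYP-D3(BJ)/def2-SVP in the gas phase on the boat path, 28.2 kcal/mol, is higher than that on the chair path, 24.3 kcal/mol.

Does the O1-C5 distance at the transition state go along with the barrier here?

In this pair the lower barrier in electronic energy above the reactant at its lowest located minimum at ωB97M-V/def2-TZVP//B3LYP-D3(BJ)/def2-SVP in the gas phase goes with the shorter O1-C5 distance at the transition state.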